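`CC[N+:5](=[CH2:3])[O-:1].N#C/[CH:2]=[CH:9]\C#N>>CC[N:5]1[CH2:3][C@H:2](C#N)[C@H:9](C#N)[O:1]1`

`C=CC[N+:5](=[CH2:3])[O-:1].N#C/[CH:2]=[CH:9]\C#N>>C=CC[N:5]1[CH2:3][C@H:2](C#N)[C@H:9](C#N)[O:1]1`

Taken from left to right as drawn, the one reaction is a 1,3-dipolar cycloaddition of a nitrone to an alkene and so is the other.

The one change between the two structures is the group on N5: an ethyl group in the ethyl member, an allyl group in the allyl member. The left-hand side of each member holds two molecules. One is the nitrone, in which N5 carries a positive formal charge, bears O1 with a negative formal charge, and is doubly bonded to the methylene carbon C3. The other is the alkene shared by both members, with C2 doubly bonded to C9 and a cyano group on each of these carbons. The right-hand side of each member holds one molecule, with a ring of five atoms: N5, C3, C2, C9 and O1. Two bonds form: C3-C2 forms between the methylene carbon and one alkene carbon, and O1-C9 forms between the oxygen and the other alkene carbon. C3-N5 drops to a single bond, and C2-C9 drops to a single bond. The formal charges on N5 and O1 are gone. On both sides the changed group stands directly on N5, an atom whose bonds change: on the left-hand side on the nitrone nitrogen, on the right-hand side on a ring nitrogen, outside the ring.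

Neither kind of energy has structures of its own: structures and harmonic frequencies are those of B3LYP-D3(BJ)/def2-SVP; either member's reaction energy is a difference between the separate, relaxed molecules of the two sides: right-hand side less left-hand side; two reaction energies within 1.0 kcal/mol of each other are too close to call; otherwise the more negative one is named as the lower; the four reaction energies are computed at B3LYP-D3(BJ)/def2-SVP for the gas phase; the zero-point-corrected energy of a molecule is its electronic energy together with what its harmonic vibrations hold at absolute zero. For the reaction energy in electronic energy the calculation returns -24.4 kcal/mol for the ethyl member and -26.6 kcal/mol for the allyl member; the allyl member's reaction energy is the lower of the two, by 2.2 kcal/mol. In the zero-point-corrected energy the reaction energy of the ethyl member is -20.8 kcal/mol and that of the allyl member -22.6 kcal/mol: a difference of 1.8 kcal/mol, and the allyl member lies lower. Subtracting the ethyl member's reaction energy from the allyl member's gives the energy of a formal exchange: the allyl member's reaction forwards, the ethyl member's backwards. The step from electronic energy to the zero-point-corrected energy changes the reaction energy of the ethyl member by +3.6 kcal/mol and that of the allyl member by +4.0 kcal/mol; with its sign, the difference is -2.2 kcal/mol before and -1.8 kcal/mol after the change, 0.4 kcal/mol apart. In this class, where 286 pairs of 353 reactions are counted, 0.2 kcal/mol is the median size of a difference's change, 4.3 kcal/mol that of a reaction energy's shift; in eight pairs out of ten the change is 0.5 kcal/mol or less; for the 195 pairs that can be ranked in electronic energy, the ranking in the zero-point-corrected energy is the same in 190, reversed in none and too close to call in 5; this pair was itself counted. For one more pair from the class, the difference in electronic energy serves as the estimate in the zero-point-corrected energy, to within 0.5 kcal/mol eight times out of ten; the lower member stays the lower in 190 of 195 pairs that can be ranked; single reaction energies are shifted at least twice as much, 4.3 kcal/mol against 0.2 kcal/mol in the median; the 0.5 kcal/mol reflects how the differences scatter, not how accurate the harmonic treatment is. The rule, applied to this pair, misses by 0.4 kcal/mol, within the 0.5 kcal/mol allowed; the allyl member stays the lower member, in electronic energy and in the zero-point-corrected energy.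

How often such an estimate holds was counted on some computed cases of the class; for further cases it may hold less often.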